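`Fc1ccccc1[C@H:4]1[CH2:5][CH:8]=[N:7]1>>Fc1ccccc1/[CH:4]=[N:7]/[CH:8]=[CH2:5]`

`Fc1ccc([C@@H:4]2[CH2:5][CH:8]=[N:7]2)cc1>>Fc1ccc(/[CH:4]=[N:7]/[CH:8]=[CH2:5])cc1`

Read from left to right, both reactions drawn here are of one class: each is a four-electron ring opening of a 1-azetine.

One change between the two structures: where the fluorine stands on the aryl ring. In the 2-fluorophenyl member it sits on the ring carbon next to the carbon bonded to C4; in the 4-fluorophenyl member it sits on the ring carbon opposite that one. Each reactant is a four-membered ring of C4, C5, C8 and N7. That ring has a double bond between C8 and N7 and a methylene at C5, and C4 carries one hydrogen and the fluorophenyl ring. The drawn change is the same for both members. C5-C4 breaks, and this opens the ring. C5-C8 rises to a double bond, N7-C4 rises to a double bond, and C8-N7 drops to a single bond. The fluorophenyl ring is attached directly to C4, an atom of the breaking bond. The fluorine itself stands on no reacting atom and on no neighbour of one: it is three bonds from C4 in the 2-fluorophenyl member and five in the 4-fluorophenyl member. Each product is an open chain running C4, N7, C8, C5, with the fluorophenyl ring and one hydrogen on C4 and a terminal methylene at C5.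

Both members' barriers are counted from the reactant at its lowest located minimum; the barriers are told in electronic energy, all of them at B3LYP-D3(BJ)/def2-SVP; no structure is optimised anew in the solvent model: the geometries are the gas-phase ones; at 1.0 kcal/mol or less a gap counts as too close to call.

The 2-fluorophenyl member's barrier stands at 26.7 kcal/mol and the 4-fluorophenyl member's at 25.5 kcal/mol in the gas phase; the gap is 1.2 kcal/mol, and the lower barrier is the 4-fluorophenyl member's.

In a conductor-like polarizable continuum model of acetonitrile one finds a barrier of 27.0 kcal/mol for the 2-fluorophenyl member and of 25.9 kcal/mol for the 4-fluorophenyl member; between the two lies a gap of 1.1 kcal/mol, the 4-fluorophenyl member being the lower.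

The 2-fluorophenyl member's barrier moves by +0.3 kcal/mol from the gas phase to the conductor-like model of acetonitrile, the 4-fluorophenyl member's by +0.4 kcal/mol; the gap between the two, counted as the 4-fluorophenyl member's barrier less the 2-fluorophenyl member's, changes from -1.2 kcal/mol to -1.1 kcal/mol, by 0.1 kcal/mol.

For the 399 pairs counted in this class, which 336 reactions make up, the sizes of the moves have these medians: 0.4 kcal/mol for a barrier, 0.4 kcal/mol for a gap; for eight of ten gaps the move is 0.9 kcal/mol or less; the order that is called in the gas phase, in 266 pairs, stands in the conductor-like model of acetonitrile in 248, is turned round in none and is too close to call in 18; this pair is one of those counted.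

As for a further pair of this class, the gap in the conductor-like model of acetonitrile is estimated as the gap in the gas phase, plus or minus 0.9 kcal/mol in eight cases of ten; a barrier by itself moves by 0.4 kcal/mol in the median, no further than a gap (0.4 kcal/mol); these numbers are on the change of medium alone, not on how true the continuum model is.

For this pair the gap's move is 0.1 kcal/mol: within the 0.9 kcal/mol of eight in ten; the pair's order holds: the 4-fluorophenyl member has the lower barrier in the gas phase and in the conductor-like model of acetonitrile.

How often such an estimate holds was counted on some computed cases of the class; for further cases it may hold less often.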